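The groups around the reacting atoms can be read from the drawing: `O=[N+](c1c[c:9]c(OC[CH:1]=[CH2:2])c(C(=O)Nc2ccc(cc2)Oc2ccccc2)c1)[O-]>>c1(ccc(Oc2ccccc2)cc1)NC(c1c2OC[CH:1][CH2:2][c:9]2cc(c1)[N+](=O)[O-])=O`. C9 is a ring carbon with an open valence and no hydrogen. One neighbour of C9 bears hydrogen, and the nitro group stands on the next ring carbon beyond that one. The other neighbour of C9 carries the ether oxygen, and that oxygen is joined through a methylene group to C1, which is double-bonded to the terminal C2. The amide carbonyl sits on the ring carbon beside the oxygen-bearing one. The drawing shows a closure of a six-membered ring by an aryl radical onto an allyl group. What has to change? C2-C9 forms, and C2-C1 becomes a single bond. In the product, the open valence is drawn on C1.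

The drawing alone gives no distances, so each one has to be asked for. What does the double bond measure in the reactant? The computation shows a C2-C1 separation of 1.32 Å at the start of the path. How far apart are the two carbons that bond at the saddle point, and what has become of the double bond there? The computed structure has C2-C9 at 2.32 Å in the transition state and C2-C1 at 1.34 Å at the saddle point. Set beside these, the product has C2-C9 at 1.51 Å at the end of the path and C2-C1 at 1.48 Å at the product end.

A length is no energy, and the height remains open. How high is the barrier? Behind both geometries and energies stands the neural network potential OrbMol v2. From here on, the measure is gas-phase electronic energy, from the minimum on the reactant side. The calculation puts the step at a 7.7 kcal/mol barrier. And where does the step finish? It comes out with a reaction energy of -38.6 kcal/mol between the two end minima. The path began from a single initial conformer. The potential stands in for ωB97M-V with def2-TZVPD.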